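Notes to self, the step as drawn: `O=[N+]([O-])c1ccc(/[CH:7]=[CH:6]/[CH2:8][B:2]2OCCO2)cc1>>O=[N+]([O-])c1ccc([C@@H:7]([CH:6]=[CH2:8])[B:2]2OCCO2)cc1`. As drawn, from left to right, this step is a 1,3-borotropic shift of an allylboron compound. Groups at the reacting atoms: C7 carries one hydrogen and a benzene ring, and para to the link between ring and C7 stands a nitro group, drawn with a formal plus on nitrogen and a formal minus on one oxygen. Next door, C6 carries one hydrogen, and the double bond between C7 and C6 is drawn trans, with the benzene ring on C7 across from C8 on C6. C8 is a methylene carbon, linked to C6 on one side and to B2 on the other. Besides C8, B2 bears two oxygens. Those two oxygens are joined through a two-carbon bridge, so the boron stands in a five-membered ring, a cyclic ester of ethylene glycol. Reactant and product hold the same atoms, and the change happens within one molecule. Four bonds change between the labelled atoms. B2-C7 forms, and B2-C8 breaks. C8-C6 rises to a double bond, and C6-C7 drops to a single bond. Each hydrogen stays on its carbon and the boron keeps both its oxygens, so the five-membered ring and the nitro-bearing benzene ring come through unchanged. New in the product: C7 is a stereocentre, drawn as one configuration, bearing hydrogen, the benzene ring, the boron and a vinyl group, and C8 is the terminal methylene of that vinyl group. Gas phase, electronic energies, barriers from the reactant at its lowest located minimum; the geometries come from B3LYP-D3(BJ)/def2-SVP. From B3LYP-D3(BJ)/def2-SVP to B3LYP-D3(BJ)/def2-TZVP this step's barrier goes from 41.6 kcal/mol to 43.8 kcal/mol: by +2.2 kcal/mol. Among the 47 steps of its class computed alike the median move is +2.2 kcal/mol; between +1.4 kcal/mol and +2.6 kcal/mol lie eight of ten: this step lies inside that span. A next step of this class computed alike: its barrier at B3LYP-D3(BJ)/def2-SVP plus the class's median, give or take 0.8 kcal/mol, is what to expect at B3LYP-D3(BJ)/def2-TZVP: it held in eight of ten or more of these steps. Tried on this step: 43.8 kcal/mol expected, 43.8 kcal/mol found at B3LYP-D3(BJ)/def2-TZVP: off by 0.0 kcal/mol, inside the allowance.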